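`C[c:1]1[n:8][n:3][cH:9][n:11][n:4]1.COC(=O)[CH:6]=[CH2:5]>>COC(=O)[C@@H:6]1[C@:1]2(C)[N:8]=[N:3][C@@H:9]([N:11]=[N:4]2)[CH2:5]1`

`C[c:1]1[n:8][n:3][cH:9][n:11][n:4]1.CNC(=O)[CH:6]=[CH2:5]>>CNC(=O)[C@@H:6]1[C@@:1]2(C)[N:8]=[N:3][C@H:9]([N:11]=[N:4]2)[CH2:5]1`

Taken from left to right as drawn, each of the two reactions is a Diels-Alder reaction of an azine with an alkene or allene.

The methoxycarbonyl member and the methylcarbamoyl member start from one azine, a six-membered ring of carbon and nitrogen atoms. Around that ring run C1, N8, N3, C9, N11 and N4; C1 bears a methyl group and C9 a hydrogen. The second molecule on each left-hand side is an alkene with a methylene end at C5 and the varied group on C6. Each right-hand side is one bicyclic molecule: bridgeheads C1 and C9 are joined by three bridges of two atoms each, namely N8 and N3, N4 and N11, and C6 and C5. The right-hand side has two new bonds, C1-C6 and C9-C5. No connection between two atoms is gone. C6-C5 drops to a single bond. C1-N8, C1-N4, N3-C9 and N11-C9 each drops to a single bond. N8-N3 and N4-N11 each rises to a double bond. The changed group stands on C6, an atom whose bonds change, on both sides: on the left on an alkene carbon, on the right on a ring carbon bonded to C1 and C5. Its carbonyl carbon bears a methoxy oxygen in the methoxycarbonyl member and a nitrogen with hydrogen and methyl in the methylcarbamoyl member.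

Right-hand side less left-hand side, taken between the separate, relaxed molecules of the two sides: that is either member's reaction energy; lower means more negative or less positive, and a lower member is named only where the two differ by more than 1.0 kcal/mol; the four reaction energies are electronic energies, computed for the gas phase; the four numbers rest on the structures optimised at B3LYP-D3(BJ)/def2-SVP. For the reaction energy at B3LYP-D3(BJ)/def2-SVP the calculation returns -21.0 kcal/mol for the methoxycarbonyl member and -22.9 kcal/mol for the methylcarbamoyl member; the methylcarbamoyl member's reaction energy is the lower of the two, by 1.9 kcal/mol. At B3LYP-D3(BJ)/def2-TZVP the methoxycarbonyl member shows a reaction energy of -15.0 kcal/mol, the methylcarbamoyl member one of -17.1 kcal/mol; the methylcarbamoyl member's reaction energy is the lower of the two, by 2.1 kcal/mol. The methylcarbamoyl member's reaction energy less the methoxycarbonyl member's equals the energy of an exchange on paper, in which the methylcarbamoyl member's reaction runs forwards and the methoxycarbonyl member's backwards. As the level changes, the methoxycarbonyl member's reaction energy shifts by +6.0 kcal/mol, the methylcarbamoyl member's by +5.8 kcal/mol; the difference reads -1.9 kcal/mol at B3LYP-D3(BJ)/def2-SVP and -2.1 kcal/mol at B3LYP-D3(BJ)/def2-TZVP and so changes by 0.2 kcal/mol. Within the class (319 counted pairs from 277 reactions), by size, reaction energies shift by 5.9 kcal/mol in the median and differences change by 0.6 kcal/mol; eight in ten differences change by no more than 1.2 kcal/mol; 233 pairs can be ranked at B3LYP-D3(BJ)/def2-SVP, and at B3LYP-D3(BJ)/def2-TZVP the ranking is unchanged in 206, reversed in none and lost, as too close, in 27; this pair was itself counted for the class. For a pair of the class that was not counted, the difference at B3LYP-D3(BJ)/def2-SVP is kept as the estimate at B3LYP-D3(BJ)/def2-TZVP, with 1.2 kcal/mol either way covering eight cases out of ten; of the 233 ranked pairs the ranking survives in 206; a difference changes by 0.6 kcal/mol in the median, a reaction energy on its own shifts by 5.9 kcal/mol: at least twice as much; the 1.2 kcal/mol reflects how the differences scatter, not how accurate either level is. Held against that rule, this pair's difference changes by 0.2 kcal/mol, within the rule's 1.2 kcal/mol; at B3LYP-D3(BJ)/def2-SVP as at B3LYP-D3(BJ)/def2-TZVP, the lower reaction energy belongs to the methylcarbamoyl member.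

How often such an estimate holds was counted on some computed cases of the class; for further cases it may hold less often.

On the same geometries the more reliable ωB97M-V/def2-TZVP gives reaction energies of -23.9 kcal/mol for the methoxycarbonyl member and -25.3 kcal/mol for the methylcarbamoyl member.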